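The bonds to be made and broken are read from the labelled reaction `C[N-:3][N+:4]#[C:2]C(F)(F)F.CS[C:1]#[C:5]C>>CS[c:1]1[n:3](C)[n:4][c:2](C(F)(F)F)[c:5]1C`. The step drawn here, read from left to right, is a 1,3-dipolar cycloaddition of a nitrile imine to an alkyne. Two bonds have to be made, C2-C5 and N3-C1, and each joins one molecule to the other. No atom leaves: the product holds every atom of both reactants.

The nitrile imine `C[N-:3][N+:4]#[C:2]C(F)(F)F` brings three reacting atoms, N3, N4 and C2, in an open chain. N3 carries a methyl group and the formal negative charge, N4 carries the formal positive charge, and C2 carries the trifluoromethyl group. N4 is joined to N3 by a bond drawn single and to C2 by a bond drawn triple. The alkyne `C[C:5]#[C:1]SC` brings two reacting atoms, C1 and C5, joined by a triple bond. C1 carries a methylthio group, attached through sulfur, and C5 carries a methyl group. The two alkyne carbons therefore bear different groups, and the drawn reaction pairs them in one definite way: C2, with its trifluoromethyl group, bonds to the methyl-bearing C5, and N3, with its methyl group, bonds to the sulfur-bearing C1. The drawn triple bonds C2-N4 and C5-C1 both stand as ring bonds in the product. The product `CS[c:1]1[c:5](C)[c:2](C(F)(F)F)[n:4][n:3]1C` is a neutral pyrazole, whose five-membered ring runs through C1, N3, N4, C2 and C5 and is closed by the two new bonds; each reacting atom keeps the group it brought, and N4 carries none.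

Barriers from the separated molecules, in electronic energy, in the gas phase, on geometries optimised at B3LYP-D3(BJ)/def2-SVP. 3.7 kcal/mol at B3LYP-D3(BJ)/def2-SVP, 9.8 kcal/mol at ωB97M-V/def2-TZVP: this step's barrier moves by +6.1 kcal/mol between the two. Its class, 103 steps computed alike, has a median of +3.5 kcal/mol for that change, with eight of ten from +2.6 kcal/mol to +4.8 kcal/mol: this step lies over the upper end of that span. For a next step of this class computed alike: add the class's median to the barrier at B3LYP-D3(BJ)/def2-SVP and allow for 1.3 kcal/mol: so near the sum came to the barrier at ωB97M-V/def2-TZVP in eight of ten or more of these steps. Held against this step: the sum, 7.2 kcal/mol, lies 2.6 kcal/mol from the barrier at ωB97M-V/def2-TZVP, 9.8 kcal/mol: outside the allowance.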